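`Fc1ccc(/[CH:4]=[S+:9]/[O-:5])cc1.C[C:8]#[C:1]Br`

The ring in which the bonds change at the saddle point holds five atoms, C4, S9, O5, C8 and C1, and the reaction as drawn names them: `Fc1ccc(/[CH:4]=[S+:9]/[O-:5])cc1.C[C:8]#[C:1]Br>>C[C:8]1=[C:1](Br)[C@H:4](c2ccc(F)cc2)[S:9][O:5]1`.

As drawn, from left to right, this step is a 1,3-dipolar cycloaddition of a sulfine (a thiocarbonyl oxide) to an alkyne.

What is the first molecule? In `[O-:5]/[S+:9]=[CH:4]/c1ccc(F)cc1` the three reacting atoms form a chain from carbon through sulfur to oxygen. C4 carries one hydrogen and a benzene ring with fluorine para to the point of attachment, and a double bond joins C4 to S9. S9 carries the formal positive charge and a single bond to O5, and O5 carries the formal negative charge. The molecule as a whole is neutral.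

What is the second molecule? In `C[C:8]#[C:1]Br` a triple bond joins C8 to C1. C8 carries a methyl group and C1 carries a bromine atom, and these two different groups make the two ends of the alkyne distinct.

Which atoms become joined? Two bonds form, one at each end of the chain of the sulfine. C4 bonds to C1, the alkyne carbon with the bromine, and this is the new bond C4-C1. O5 bonds to C8, the alkyne carbon with the methyl group, and this is the new bond O5-C8.

What becomes of the multiple bonds? C4-S9 drops to a single bond. C1-C8 drops from a triple bond to a double bond.

What is new in the product? In `C[C:8]1=[C:1](Br)[C@H:4](c2ccc(F)cc2)[S:9][O:5]1` the two new bonds close a five-membered ring in which sulfur and oxygen stand side by side, and the formal charges are gone. C4 now bears its hydrogen, its fluorinated benzene ring, S9 and C1, and it is drawn as a stereocentre of one configuration. C1 keeps the bromine and C8 keeps the methyl group, on the double bond of the ring.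

In this class two molecules meet at the saddle point; level, geometries and harmonic frequencies: B3LYP-D3(BJ)/def2-SVP; ideal gases, 298.15 K, 1 atm each; barriers count from the separated molecules.

Added here are the changes in zero-point energy and thermal enthalpy and the entropy term, which is minus the temperature times the change in entropy.

In electronic energy 8.2 kcal/mol, in free energy 21.6 kcal/mol: this reaction's correction comes to +13.4 kcal/mol.

The entropy term alone comes to +12.9 kcal/mol: at the saddle point two molecules move as one unit, and free motion has turned into vibration.

615 reactions counted for the class: a median correction of +13.8 kcal/mol, four in five between +12.6 kcal/mol and +15.3 kcal/mol; here it lies inside that range.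

Adding 13.8 kcal/mol to the electronic barrier of each of these reactions gave the one in free energy to within 1.5 kcal/mol in at least four cases in five: the margin to keep.

8.2 kcal/mol plus 13.8 kcal/mol makes 22.0 kcal/mol; computed: 21.6 kcal/mol; the gap, 0.4 kcal/mol, lies inside the margin. A basis as small as def2-SVP describes oxidised sulfur poorly. This step's electronic barrier is better taken from ωB97M-V/def2-TZVP, which on the same geometries gives 17.6 kcal/mol.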